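`[CH3:8][OH:7].C[C:2](C)=[N:9]c1c(F)c(F)c(F)c(F)c1F`

One thing differs between my two reactions: the group on N9. In one member it is pentafluorophenyl, in the other 2-chlorophenyl. I write the pentafluorophenyl reaction out: `[CH3:8][OH:7].C[C:2](C)=[N:9]c1c(F)c(F)c(F)c(F)c1F>>[CH2:8]=[O:7].C[CH:2](C)[NH:9]c1c(F)c(F)c(F)c(F)c1F`. The 2-chlorophenyl member swaps in `C[C:2](C)=[N:9]c1ccccc1Cl` and keeps the same partner, `CO`.

Now I read the bonds. H8 moves from C8 to C2, H8-C2 forms and H8-C8 breaks. H7 moves from O7 to N9, H7-N9 forms and O7-H7 breaks. That is two bonds forming and two breaking in one step. C8-O7 rises to a double bond. C2-N9 drops to a single bond.

Where is the change relative to all this? It sits directly on a reacting atom. N9 takes on a new bond, to H7, and the aryl ring hangs from that same atom. C2 is next door.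

So I have three questions. What does the swap do to the barrier? Which bonds at the transition state respond? Where does the step end?

Barrier comes next. What follows is electronic energy at ωB97M-V/def2-TZVP on geometries from B3LYP-D3(BJ)/def2-SVP in the gas phase wherever nothing else is named, with each barrier counted from the separated molecules. From the pentafluorophenyl member to the 2-chlorophenyl member the barrier in electronic energy above the separated molecules at ωB97M-V/def2-TZVP//B3LYP-D3(BJ)/def2-SVP in the gas phase goes down by 3.7 kcal/mol, from 34.8 kcal/mol to 31.1 kcal/mol.

Now I turn to the transition states. By bond order is meant the Wiberg bond order in the IAO basis, at B3LYP-D3(BJ)/def2-SVP. The group stands on N9. I take H7-N9 next. How far has it come? The share of its change in bond order that H7-N9 has made at the transition state of the 2-chlorophenyl member, 71%, is larger than that at the transition state of the pentafluorophenyl member, 65%.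

H7 has another partner, O7. How far has O7-H7 come? The share of its change in bond order that O7-H7 has made at the transition state of the 2-chlorophenyl member, 72%, is larger than that at the transition state of the pentafluorophenyl member, 65%. I set these two bonds against each other inside each member. O7-H7 and H7-N9 are about equally far along at the transition state of the pentafluorophenyl member, and at the transition state of the 2-chlorophenyl member, O7-H7 and H7-N9 are about equally far along.

Then I go to H8, the hydrogen moving between the two carbons. The two members are about the same in the mean share of their change in bond order that the four forming and breaking bonds have made, the share of its change in bond order that H8-C2 has made, the share of its change in bond order that H8-C8 has made and the synchronicity, all at the transition state. I note that and move on.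

How do the two hydrogens compare inside each member? At the transition state of the pentafluorophenyl member, H8-C2 is less advanced than H7-N9. At the transition state of the 2-chlorophenyl member, H7-N9 is further along than H8-C2. H8 itself is balanced: H8-C8 and H8-C2 are about equally far along at the transition state of the pentafluorophenyl member, and H8-C8 and H8-C2 are about equally far along at the transition state of the 2-chlorophenyl member.

Where on the path do these saddle points stand? The transition state is central in both members.

I go on to the end of the step. The reaction energy in electronic energy between the separate, relaxed molecules of the two sides at ωB97M-V/def2-TZVP//B3LYP-D3(BJ)/def2-SVP in the gas phase for the pentafluorophenyl member, 0.6 kcal/mol, is higher than that for the 2-chlorophenyl member, -0.8 kcal/mol.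

I close on the barriers once again: the barrier in electronic energy above the separated molecules at B3LYP-D3(BJ)/def2-SVP in the gas phase for the 2-chlorophenyl member, 19.2 kcal/mol, is lower than that for the pentafluorophenyl member, 23.5 kcal/mol.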